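`O=C1CC[N+:1](=[CH2:6])[N-:4]1.CC(C)(C)[C:8]#[CH:5]`

Both reactions share one partner, `O=C1CC[N+:1](=[CH2:6])[N-:4]1`, a five-membered ring that holds a carbonyl group and two adjacent nitrogens of opposite formal charge. The positive nitrogen, N1, carries the methylene carbon C6 through a double bond; the negative nitrogen, N4, stands next to the carbonyl carbon. The other partner is in both cases a terminal alkyne, with hydrogen on C5 and the group on C8. The bond changes as drawn are also shared: C6-C5 and N4-C8 form in the same step, C6-N1 drops to a single bond, and C5-C8 drops from a triple to a double bond. The tert-butyl reaction in full reads `O=C1CC[N+:1](=[CH2:6])[N-:4]1.CC(C)(C)[C:8]#[CH:5]>>CC(C)(C)[C:8]1=[CH:5][CH2:6][N:1]2CCC(=O)[N:4]21`. Its product holds two five-membered rings fused along the nitrogen-nitrogen bond.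

What differs is the group on the alkyne: tert-butyl in `[CH:5]#[C:8]C(C)(C)C`, trimethylsilyl in `[CH:5]#[C:8][Si](C)(C)C`. This group stands directly on C8, an atom that gains a bond, and next to C5, which gains a bond as well. What does the exchange at this position do to the barrier? Does it reach only the bond forming at C8, or also the one forming at C5? And where does each reaction end?

Here the level is ωB97M-V/def2-TZVP//B3LYP-D3(BJ)/def2-SVP in the gas phase, energies are told in electronic energy and a barrier is measured from the separated molecules, save where something else is named. Going from the tert-butyl member to the trimethylsilyl member lowers the barrier in electronic energy above the separated molecules at ωB97M-V/def2-TZVP//B3LYP-D3(BJ)/def2-SVP in the gas phase by 1.9 kcal/mol, from 9.6 kcal/mol to 7.7 kcal/mol.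

Each transition state can now be read bond by bond. By bond order is meant the Wiberg bond order in the IAO basis, at B3LYP-D3(BJ)/def2-SVP. The tert-butyl member shows 2.10 Å for C6-C5 and 2.53 Å for N4-C8 at the transition state of the tert-butyl member. The trimethylsilyl member shows 2.05 Å for C6-C5 and 2.56 Å for N4-C8 at the transition state of the trimethylsilyl member. The bond to ask about at the outset is N4-C8, the one that ends on the carbon carrying the group. The two members are about the same in the N4-C8 distance, the share of its change in bond order that C6-C5 has made and the share of its change in bond order that N4-C8 has made, all at the transition state.

Next comes C6-C5, which ends on the alkyne carbon bearing hydrogen. C6-C5 at the transition state of the tert-butyl member, 2.10 Å, is longer than that bond at the transition state of the trimethylsilyl member, 2.05 Å.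

Which of the two new bonds has come further within each member? C6-C5 is further along than N4-C8 at the transition state of the tert-butyl member. Turning to the silicon-bearing partner, at the transition state of the trimethylsilyl member, N4-C8 is less advanced than C6-C5. And where on the path does the saddle point lie? The transition state is early in both members.

Where does the step end? The reaction energy in electronic energy between the separate, relaxed molecules of the two sides at ωB97M-V/def2-TZVP//B3LYP-D3(BJ)/def2-SVP in the gas phase for the tert-butyl member, -59.5 kcal/mol, is lower than that for the trimethylsilyl member, -55.2 kcal/mol.

The geometry optimisation has its own pair of barriers: the barrier in electronic energy above the separated molecules at B3LYP-D3(BJ)/def2-SVP in the gas phase for the tert-butyl member, 3.8 kcal/mol, is higher than that for the trimethylsilyl member, 0.8 kcal/mol.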